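Study notes on one ring closure, drawn as `C[CH:7]=[N+:6]=[N-:9].CC(C)(C)[C:2]#[C:4]C>>CC(C)(C)[C:2]1=[C:4](C)[N:9]=[N:6][C@H:7]1C`.

The forecaster thought that the diazo carbon C7 would be the nucleophilic end of its molecule. It expected C7 to lead the attack on the alkyne.

The step drawn here, read from left to right, is a 1,3-dipolar cycloaddition of a diazo compound to an alkyne. Partner A is `C[CH:7]=[N+:6]=[N-:9]`, which bears N6, C7 and N9, and partner B is `C[C:4]#[C:2]C(C)(C)C`, which bears C2 and C4.

Reading the drawing before anything else. In partner A the chain runs C7, N6, N9, with a methyl group and a hydrogen on C7; N6 carries the formal plus charge and N9 carries the formal minus charge. In partner B the triple bond joins C2 and C4; C2 bears the tert-butyl group and C4 bears a methyl group. Two bonds form, C7-C2 and N9-C4, and the five atoms C2, C4, N9, N6 and C7 end up in one ring. In that ring C7 is a saturated carbon that keeps its methyl group and its hydrogen. C7-N6 drops to a single bond, and C2-C4 is a double bond where the alkyne had a triple bond.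

The forecaster judged that an alkyne with only alkyl groups would be a poor acceptor. It reasoned that C7 must approach C2 and its tert-butyl group. That approach was thought to raise the barrier. The forecaster argued that the group would hold C7 farther out than usual. The forecaster expected C7-C2 to be the shorter of the two forming bonds, with the gap between them narrowed by the tert-butyl group. The forecaster pictured the transition state midway between the reactants and the product.

Now the calculation. The path runs in one stage. The level is B3LYP-D3(BJ)/def2-TZVP//B3LYP-D3(BJ)/def2-SVP in the gas phase, the energies are given in free energy (harmonic, 1 M) and a barrier is counted from the complex of the two partners, unless something else is named. How high is the climb? Level after level on the same structures (the saddle point and the minima on both sides, from B3LYP-D3(BJ)/def2-SVP), the barrier in free energy (harmonic, 1 M) above the complex of the two partners in the gas phase reads 25.6 kcal/mol at B3LYP-D3(BJ)/def2-SVP, 28.7 kcal/mol at M06-2X/def2-TZVP, 25.7 kcal/mol at PBE0-D3(BJ)/def2-TZVP, 27.2 kcal/mol at ωB97M-V/def2-TZVP and 26.5 kcal/mol at B3LYP-D3(BJ)/def2-TZVP. The blind forecast of 28.0 kcal/mol for the barrier in free energy (harmonic, 1 M) above the complex of the two partners at B3LYP-D3(BJ)/def2-TZVP//B3LYP-D3(BJ)/def2-SVP in the gas phase lies 1.5 kcal/mol over the calculated value and counts as a hit.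

Past the saddle point, the step ends with a -33.0 kcal/mol reaction energy in free energy (harmonic, 1 M) between the minima at the two ends of the path at B3LYP-D3(BJ)/def2-TZVP//B3LYP-D3(BJ)/def2-SVP in the gas phase.

What does a continuum around the molecules do to the climb? Going from the gas phase to the SMD (solvation model based on density) continuum model of acetonitrile at B3LYP-D3(BJ)/def2-SVP, in electronic energy, moves the barrier, counted from the complex of the two partners, by 0.7 kcal/mol: the two values count as about the same. The other solvent comes next, and going from the gas phase to the SMD (solvation model based on density) continuum model of toluene at B3LYP-D3(BJ)/def2-SVP, in electronic energy, moves the barrier, counted from the complex of the two partners, by 0.6 kcal/mol: the two values count as about the same.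

Now the frontier orbitals. Partner A has the HOMO of partner A at -5.7 eV at B3LYP-D3(BJ)/def2-SVP and the LUMO of partner A at -1.2 eV at B3LYP-D3(BJ)/def2-SVP. Partner B has the HOMO of partner B at -6.8 eV at B3LYP-D3(BJ)/def2-SVP and the LUMO of partner B at 1.4 eV at B3LYP-D3(BJ)/def2-SVP. The gap from the HOMO of partner A to the LUMO of partner B at B3LYP-D3(BJ)/def2-SVP, 7.1 eV, is larger than the gap from the HOMO of partner B to the LUMO of partner A at B3LYP-D3(BJ)/def2-SVP, 5.6 eV.

On to the geometry of the saddle point, which comes with a single imaginary frequency of 414i cm-1. The optimised structure has C7-C2 at 2.35 Å at the transition state. The forecast of 2.32 Å for C7-C2 is 0.03 Å shorter than the calculated value and counts as a hit. Across the ring-to-be, the structure shows N9-C4 at 2.29 Å. The forecast of 2.42 Å for N9-C4 is 0.13 Å longer than the calculated value and counts as a hit. The guess that C7-C2 would be the shorter of the two forming bonds does not hold, however: N9-C4 is slightly shorter.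

Now the motion at the saddle point. C7-C2 makes up 55% of the stretching of the two forming bonds in the imaginary mode, and N9-C4 makes up 45% of the stretching of the two forming bonds in the imaginary mode. Where do these two bonds end up? The ring closes with C7-C2 at 1.51 Å at the product end of the path and N9-C4 at 1.44 Å.

For the electrons, by bond order is meant the Wiberg bond order in the IAO basis, by charge the IAO charge, at B3LYP-D3(BJ)/def2-SVP. The diazo carbon has C7 with a charge of -0.24 e at the reactant end of the path and C7 with a charge of -0.14 e at the transition state. The terminal nitrogen has N9 with a charge of -0.17 e at the reactant end of the path and N9 with a charge of -0.11 e at the transition state. The alkyne carbon with the tert-butyl group has C2 with a charge of -0.07 e at the reactant end of the path and C2 with a charge of -0.11 e at the transition state. The alkyne carbon with the methyl group has C4 with a charge of -0.07 e at the reactant end of the path and C4 with a charge of -0.07 e at the transition state.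

Among the bonds present from the start, the structure shows C7-N6 with a bond order of 1.31, C2-C4 with a bond order of 2.51 and N6-N9 with a bond order of 2.27. For the new bonds, the bond order of C7-C2 at the transition state, 0.28, and that of N9-C4, 0.25, are about the same. The pair shows a synchronicity of 0.91 at the transition state. How far has the step come at the saddle point? The two forming bonds have made 25% of their change in bond order on average at the transition state. The blind forecast that the transition state would be central does not hold: the transition state is early. For steps of this kind the more reliable ωB97M-V/def2-TZVP puts the reaction energy about 8 kcal/mol lower than B3LYP-D3(BJ)/def2-TZVP does, which would make it about -41 kcal/mol in free energy for this step.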